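`C[S:1]C(F)(F)F.N#Cc1cccc([C:5](=[O:9])[O:8][OH:6])c1`

Study notes, peracid step. S1 carries a methyl group and a trifluoromethyl group. In the other partner, O8 is bound to C5 and O6, and H6 is bound to O6. C5 also bears the carbonyl oxygen O9 and a benzene ring, and a cyano group stands meta to C5 on that ring.

The reaction as drawn: `C[S:1]C(F)(F)F.N#Cc1cccc([C:5](=[O:9])[O:8][OH:6])c1>>C[S@:1](C(F)(F)F)=[O:6].N#Cc1cccc([C:5]([OH:9])=[O:8])c1`.

As drawn, from left to right, this step is an oxidation of a sulfide or thiophene at sulfur by a peracid.

Reading the drawing, S1-O6 and H6-O9 form, while O6-H6 and O6-O8 break. C5-O9 drops to a single bond and O8-C5 rises to a double bond.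

The forecaster reasoned that the trifluoromethyl group would pull electron density out of the sulfur lone pair. S1 should then be a poorer nucleophile than the sulfur of an ordinary dialkyl sulfide. The forecaster argued that the cyano group would make the peroxide oxygen more electrophilic and partly compensate. The barrier should then lie clearly above that of a plain sulfide oxidation. For the overall energy, the forecaster reasoned that a weak peroxide bond would be exchanged for a strong sulfur-oxygen bond. The step should therefore release a lot of energy. The trifluoromethyl group was thought to weaken the new bond somewhat, and that should leave a little less released than for a dialkyl sulfide.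

The height of the saddle point comes next. The level is ωB97M-V/def2-TZVP//B3LYP-D3(BJ)/def2-SVP in the gas phase and the energies are given in electronic energy, unless something else is named; a barrier is counted from the separated molecules. The calculation gives a 20.0 kcal/mol barrier in electronic energy above the separated molecules at ωB97M-V/def2-TZVP//B3LYP-D3(BJ)/def2-SVP in the gas phase. The blind forecast of 22.0 kcal/mol for the barrier in electronic energy above the separated molecules at ωB97M-V/def2-TZVP//B3LYP-D3(BJ)/def2-SVP in the gas phase was 2.0 kcal/mol too high, which counts as a hit.

Now I walk through the kinds of energy. With vibrations switched on, the first stop is a 19.6 kcal/mol barrier in electronic energy with zero-point energy above the separated molecules at ωB97M-V/def2-TZVP//B3LYP-D3(BJ)/def2-SVP in the gas phase. Next on the way comes a 19.6 kcal/mol barrier in enthalpy above the separated molecules at ωB97M-V/def2-TZVP//B3LYP-D3(BJ)/def2-SVP in the gas phase.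

The quantity that enters a rate is the activation gap with heat and entropy terms both in it. The harmonic treatment arrives at a 30.6 kcal/mol barrier in free energy (harmonic, 1 atm) above the separated molecules at ωB97M-V/def2-TZVP//B3LYP-D3(BJ)/def2-SVP in the gas phase. Treating the low modes separately yields a 32.7 kcal/mol barrier in free energy (low modes after Grimme, 1 atm) above the separated molecules at ωB97M-V/def2-TZVP//B3LYP-D3(BJ)/def2-SVP in the gas phase. With the standard state moved, the harmonic treatment stands at a 28.7 kcal/mol barrier in free energy (harmonic, 1 M) above the separated molecules at ωB97M-V/def2-TZVP//B3LYP-D3(BJ)/def2-SVP in the gas phase. The low-mode treatment at that standard state ends on a 30.8 kcal/mol barrier in free energy (low modes after Grimme, 1 M) above the separated molecules at ωB97M-V/def2-TZVP//B3LYP-D3(BJ)/def2-SVP in the gas phase.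

All of those count from the separated molecules. The two partners can also form a complex, and that offers a second starting point. From there the calculation has a 24.7 kcal/mol barrier in electronic energy above the complex of the two partners at ωB97M-V/def2-TZVP//B3LYP-D3(BJ)/def2-SVP in the gas phase. The same zero in free energy carries a 24.5 kcal/mol barrier in free energy (low modes after Grimme, 1 M) above the complex of the two partners at ωB97M-V/def2-TZVP//B3LYP-D3(BJ)/def2-SVP in the gas phase.

Last, where the step leads. The path has a -47.2 kcal/mol reaction energy in electronic energy between the minima at the two ends of the path at ωB97M-V/def2-TZVP//B3LYP-D3(BJ)/def2-SVP in the gas phase. The geometry level has a -37.2 kcal/mol reaction energy in electronic energy between the minima at the two ends of the path at B3LYP-D3(BJ)/def2-SVP in the gas phase. The molecules show a -39.0 kcal/mol reaction energy in electronic energy between the separate, relaxed molecules of the two sides at ωB97M-V/def2-TZVP//B3LYP-D3(BJ)/def2-SVP in the gas phase. The blind forecast of -50.0 kcal/mol for the reaction energy in electronic energy between the separate, relaxed molecules of the two sides at ωB97M-V/def2-TZVP//B3LYP-D3(BJ)/def2-SVP in the gas phase was 11.0 kcal/mol too low.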